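`C[C:9]1=[C:4](Br)[C@H:8]2CC[C@@H:3]1[C:6]2=[O:2]>>C[C:9]1=[CH:3]CC[CH:8]=[C:4]1Br.[C-:6]#[O+:2]`

`C[C:9]1=[C:4](c2cccc(F)c2)[C@@H:8]2CC[C@H:3]1[C:6]2=[O:2]>>C[C:9]1=[CH:3]CC[CH:8]=[C:4]1c1cccc(F)c1.[C-:6]#[O+:2]`

One class holds both reactions shown: taken from left to right as drawn, either one is a cheletropic loss of carbon monoxide from a cyclic ketone to a diene.

Both reactions have one bicyclic ketone with seven ring atoms on the left-hand side. Both have two molecules on the right-hand side: a six-membered ring with two carbon-carbon double bonds, and carbon monoxide. On the left-hand side, the carbonyl carbon C6 forms the one-atom bridge of the ketone. It is bonded to the ring carbons C3 and C8 and doubly bonded to O2, while C4 and C9 share the ring's double bond. Two bonds break, C8-C6 and C3-C6. On the right-hand side, C6 is bonded to O2 alone, by a triple bond, with a formal negative charge on C6 and a formal positive charge on O2. The six-membered ring has two double bonds that the left-hand side does not have, C8-C4 and C9-C3, and C4-C9 is a single bond there.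

The one group that is changed stands on C4. In the bromo member it is a bromine atom. In the 3-fluorophenyl member it is a benzene ring bonded to C4 through one ring carbon, with fluorine meta to that bond. On the left-hand side, the group is on a carbon of the double bond to C9, next to C8, whose bond to C6 breaks. On the right-hand side, the group is on that same atom, C4, which is doubly bonded to C8 and singly bonded to C9.

The reaction energies compared come from the single level B3LYP-D3(BJ)/def2-SVP, for the gas phase; lower means more negative or less positive, and a lower member is named only where the two differ by more than 1.0 kcal/mol; either member's reaction energy is a difference between the separate, relaxed molecules of the two sides: right-hand side less left-hand side; the structures of reactants and products were optimised once, at B3LYP-D3(BJ)/def2-SVP, and their harmonic frequencies come from that level too; the conditions behind a free energy are an ideal gas at 1 atm for each molecule, and 298.15 K; both reactions split one molecule into two; the entropy gained with the new free motion enters only the free energy, with a minus sign.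

The reaction energies in electronic energy are 12.5 kcal/mol (the bromo member) and 14.1 kcal/mol (the 3-fluorophenyl member), so that the bromo member lies 1.6 kcal/mol lower.

In free energy the bromo member shows a reaction energy of -2.2 kcal/mol, the 3-fluorophenyl member one of -1.0 kcal/mol: the bromo member is lower in reaction energy by 1.2 kcal/mol.

The difference, the 3-fluorophenyl member's reaction energy less the bromo member's, is what a formal exchange would cost or give: the 3-fluorophenyl member's reaction forwards together with the bromo member's backwards.

Between electronic energy and free energy the shifts in reaction energy are -14.7 kcal/mol for the bromo member, -15.1 kcal/mol for the 3-fluorophenyl member; with its sign, the difference is +1.6 kcal/mol before and +1.2 kcal/mol after the change, 0.4 kcal/mol apart.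

For 320 pairs from 264 reactions of the class, by size, reaction energies shift by 14.8 kcal/mol in the median and differences change by 0.3 kcal/mol; eight in ten differences change by no more than 0.7 kcal/mol; ranking is possible in electronic energy for 192 pairs: in free energy the ranking comes out the same in 163, opposite in none, too close to call in 29; that count includes this pair.

If the pair is a new one of this class, take the difference in free energy to be its value in electronic energy: within 0.7 kcal/mol of that value eight times out of ten; the lower member stays the lower in 163 of 192 pairs that can be ranked; the 0.3 kcal/mol of a difference compares with 14.8 kcal/mol for a reaction energy on its own: at least double; the 0.7 kcal/mol reflects how the differences scatter, not how accurate the harmonic treatment is.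

This pair's own difference changes by 0.4 kcal/mol between the two settings, within the rule's 0.7 kcal/mol; the bromo member stays the lower member, in electronic energy and in free energy.

How often such an estimate holds was counted on some computed cases of the class; for further cases it may hold less often.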